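Which groups sit on or next to the reacting atoms of `CC(C)O[C:7]1=[CH:5][S:6][C:4](C)(C)[CH:3]=[CH:8]1>>CC(C)O/[C:7]([CH:5]=[S:6])=[CH:8]/[CH:3]=[C:4](C)C`? Two methyl groups stand on C4, which carries no hydrogen and is bonded to S6 and C3. S6 links C4 to C5 in the six-membered ring. C3, C5 and C8 each carry one hydrogen. C7, the neighbour of C5 and C8, carries the isopropoxy group through its oxygen. Neither side of the drawing has a formal charge.

What kind of step is this?

The step drawn here, read from left to right, is a six-electron ring opening of a 2H-thiopyran, in which the bond from sulfur to the saturated ring carbon breaks, to an open-chain thiocarbonyl compound with a cis middle double bond.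

Which bonds change, and between which atoms? S6-C4 breaks. S6-C5 rises to a double bond. C7-C5 drops to a single bond. C4-C3 rises to a double bond. C3-C8 drops to a single bond. C8-C7 rises to a double bond.

What is new in the product? S6 is now a terminal sulfur, bonded to C5 alone, and C5 is the thiocarbonyl carbon on C7. C4 is now an alkene carbon with its two methyl groups at the end of the chain.

The geometries come from B3LYP-D3(BJ)/def2-SVP; the barriers, electronic energies in the gas phase, count from the reactant at its lowest located minimum. 25.1 kcal/mol at B3LYP-D3(BJ)/def2-SVP, 34.0 kcal/mol at ωB97M-V/def2-TZVP: this step's barrier moves by +8.9 kcal/mol between the two. In its class the 290 steps computed alike have a median move of +8.0 kcal/mol; between +7.2 kcal/mol and +8.5 kcal/mol fall eight of ten moves: this step lies over the upper end of that span. For a next step of this class computed alike, add the class's median to its barrier at B3LYP-D3(BJ)/def2-SVP and allow 0.8 kcal/mol either way for the barrier at ωB97M-V/def2-TZVP: eight of ten or more of the steps counted came within the allowance. The bare distance between this step's two barriers is 8.9 kcal/mol; once the median is added the distance is 0.9 kcal/mol (the sum: 33.1 kcal/mol): outside the allowance. This step is itself among the 290 steps counted.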